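`CCC[C:1]1=[C:2](OC)[CH2:3][O:9][C:8](=O)[CH2:7]1>>CCC[C:1]([C:2](OC)=[CH2:3])=[CH2:7].O=[C:8]=[O:9]`

`CO[C:2]1=[C:1](F)[CH2:7][C:8](=O)[O:9][CH2:3]1>>CO[C:2]([C:1](F)=[CH2:7])=[CH2:3].O=[C:8]=[O:9]`

The pair shown is made of two reactions of a single class: each time, from left to right as drawn, a retro-hetero-Diels-Alder loss of carbon dioxide from a 3,6-dihydro-2-pyranone to a diene.

The single change between the two structures is the group on C1: a propyl group in the propyl member, a fluorine atom in the fluoro member. The left-hand side of each reaction holds one molecule, a six-membered ring that runs through C1, C2, C3, O9, C8 and C7, with a double bond between C1 and C2 and a carbonyl oxygen on C8. The right-hand side holds two molecules: an open-chain diene with C7 and C3 as its terminal methylene carbons, and carbon dioxide, made of C8, O9 and the carbonyl oxygen. The bonds C7-C8 and C3-O9 break, and the ring is open. C7-C1 rises to a double bond, as do C2-C3 and O9-C8, while C1-C2 drops to a single bond. The changed group stands on C1, itself an atom whose bonds change: on the left-hand side C1 is a carbon of the ring double bond, on the right-hand side an inner carbon of the diene. C1 is bonded to C7, one end of the broken C7-C8 bond, and C2 stands between C1 and C3, one end of the broken C3-O9 bond.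

A reaction energy is, for both members, the difference between the separate, relaxed molecules of the two sides, left-hand side subtracted from right-hand side; a difference of 1.0 kcal/mol or less is too close to call; above that, the lower reaction energy is the more negative or less positive one; at neither level is a structure relaxed again: reactants and products stand as optimised at B3LYP-D3(BJ)/def2-SVP; what is compared throughout is the electronic reaction energy in the gas phase. The propyl member's reaction energy at B3LYP-D3(BJ)/def2-SVP amounts to -1.2 kcal/mol, the fluoro member's to -4.1 kcal/mol; the two differ by 2.9 kcal/mol, with the fluoro member the lower. At ωB97M-V/def2-TZVP the reaction energy of the propyl member is -2.3 kcal/mol and that of the fluoro member -5.3 kcal/mol; the difference comes to 3.0 kcal/mol, and the lower value belongs to the fluoro member. The difference, the fluoro member's reaction energy less the propyl member's, is itself a reaction energy: that of a formal exchange, the fluoro member's reaction run forwards and the propyl member's run backwards. On going from B3LYP-D3(BJ)/def2-SVP to ωB97M-V/def2-TZVP the reaction energy of the propyl member shifts by -1.1 kcal/mol, the one of the fluoro member by -1.2 kcal/mol; the difference reads -2.9 kcal/mol at B3LYP-D3(BJ)/def2-SVP and -3.0 kcal/mol at ωB97M-V/def2-TZVP and so changes by 0.1 kcal/mol. From 307 reactions of this class 388 pairs were formed and counted: a reaction energy shifts by 1.3 kcal/mol in the median, a difference by 0.4 kcal/mol (sizes only); eight in ten differences change by 1.3 kcal/mol at most; for the 286 pairs that can be ranked at B3LYP-D3(BJ)/def2-SVP, the ranking at ωB97M-V/def2-TZVP is the same in 255, reversed in none and too close to call in 31; this pair is one of the pairs counted for the class. In the case of one more pair from this class, estimate the difference at ωB97M-V/def2-TZVP by the one at B3LYP-D3(BJ)/def2-SVP; eight times out of ten the two lie within 1.3 kcal/mol; in 255 of the 286 ranked pairs the lower member stays the same; for a single reaction energy the median shift is 1.3 kcal/mol: at least twice a difference's 0.4 kcal/mol; the 1.3 kcal/mol reflects how the differences scatter, not how accurate either level is. Carried over unchanged, this pair's difference would be off by 0.1 kcal/mol, within the 1.3 kcal/mol allowed; the ranking is the same both times: the fluoro member lies lower at B3LYP-D3(BJ)/def2-SVP and at ωB97M-V/def2-TZVP.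

How often such an estimate holds was counted on some computed cases of the class; for further cases it may hold less often.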